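The bonds to be made and broken are named by the atom labels of the reaction `C[CH2:1][C:6](C)(C)[NH:8]/[CH:2]=[CH:9]/N>>C[CH2:1][C@@H:9](N)/[CH:2]=[NH+:8]\[C-:6](C)C`. The steps of one class all share one pattern of changing bonds between the same elements; in this step a carbon-carbon bond forms, a carbon-carbon bond breaks, a carbon-nitrogen single bond becomes a double bond and a carbon-carbon double bond becomes a single bond; the members are steps that start from one molecule, taken from a public data set and computed anew. The class takes in which changing bonds share an atom and leaves out all else in a structure; in size the members go up to 9 non-hydrogen atoms.

The reactant is an open chain, uncharged as drawn, with no ring and one carbon-carbon double bond. C6 is a quaternary carbon: it carries two methyl groups, N8 and C1, the methylene carbon of an ethyl group. N8 carries one hydrogen and joins C6 to C2, a carbon of the double bond. C2 and C9 are the two ends of that double bond, each with one hydrogen, and C9 also carries a primary amino group. C1-C9 forms and C6-C1 breaks. The two bonds share C1: the ethyl group stands on C6 in the reactant and on C9 in the product. C2-C9 drops to a single bond. C9 is now a stereocentre, drawn with one configuration, and bears a hydrogen, the amino group, the ethyl group and C2. C2 is drawn with a double bond to N8. N8 bears a formal positive charge, and C6, now with three bonds, bears a formal negative charge.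

One level throughout, B3LYP-D3(BJ)/def2-SVP, geometries and harmonic frequencies included; 298.15 K, an ideal gas at 1 atm; in this class one molecule passes through the saddle point; each barrier is taken from the minimum at the reactant end of the path. A Gibbs free energy of activation adds to the electronic barrier the changes in zero-point energy, thermal enthalpy and, times minus the temperature, entropy. This step's barrier: 66.6 kcal/mol in electronic energy, 63.9 kcal/mol in free energy; the correction is -2.7 kcal/mol. The entropy term alone comes to -0.1 kcal/mol: a single molecule keeps its translation and nearly all its rotation on the way to the saddle point. Counted over 36 of the class's steps, the correction has a median of -2.3 kcal/mol; the middle four fifths reach from -3.8 kcal/mol to -0.8 kcal/mol; the step told here lies inside that range. To estimate a further step of this class, take 2.3 kcal/mol off its electronic barrier and expect to be within 1.5 kcal/mol, as for at least four in five counted steps. What the median correction gives here, 64.3 kcal/mol, misses the computed 63.9 kcal/mol by 0.4 kcal/mol: inside the margin.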